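Which new bond has come further when this pair of molecules reaches its saddle point? We write the step on the board: `COC(=O)C[N+:8](=[CH2:3])[O-:7].COC[N:5]=[CH2:4]>>COC[N:5]1[O:7][N:8](CC(=O)OC)[CH2:3][CH2:4]1`. The step drawn here, read from left to right, is a 1,3-dipolar cycloaddition of a nitrone to an imine. This way round is one of two ways in which these two partners could add; calculation alone does not settle which way such partners take in an experiment. Let us name the players: partner A is `[CH2:3]=[N+:8]([O-:7])CC(=O)OC`, which bears C3, O7 and N8, and partner B is `[CH2:4]=[N:5]COC`, which bears C4 and N5.

We start with what the drawing gives us. In partner A, N8 carries a formal positive charge and O7 a formal negative one. N8 is double-bonded to the methylene carbon C3, and it also bears a methylene group that leads on to the ester group. In partner B, the methylene carbon C4 is double-bonded to N5, and N5 bears the methoxymethyl group.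

Now we do the bookkeeping against the drawn product. Two bonds form: C3-C4 links the two methylene carbons, and O7-N5 links the oxygen of partner A to the nitrogen of partner B. C3-N8 drops to a single bond, and C4-N5 drops to a single bond. The product as drawn holds a five-membered ring.

That leaves us with open questions. How long are the new bonds at the saddle point? Does one of them carry more of the bonding there? Which partner gives electrons to the other? How high is the climb, and where does the step end?

For our talk of bonds we fix the terms: the bond orders are of Wiberg's kind, in the IAO basis and the charges are IAO charges, at B3LYP-D3(BJ)/def2-SVP. The optimised saddle point has C3-C4 at 1.90 Å and O7-N5 at 2.23 Å at the transition state. To judge those distances, we set beside them C3-C4 measuring 1.54 Å at the product end of the path and O7-N5 measuring 1.53 Å. Turning to the bonding in the saddle point, we find a bond order of 0.54 for C3-C4 at the transition state and a bond order of 0.31 for O7-N5. The two drawn double bonds stand there with a bond order of 1.25 for C3-N8 and a bond order of 1.46 for C4-N5. Each new bond has its own progress: C3-C4 stands at 56% of its change in bond order, and O7-N5 stands at 36% of its change in bond order. C3-C4 is further along than O7-N5 at the transition state, with a synchronicity of 0.78 at the transition state for the pair.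

Where between the two ends does this structure lie, and does the path stop anywhere on the way? The saddle point is central, and the path runs in one stage.

Which partner gives electrons? The calculation finds that partner A has given up 0.09 e of charge at the transition state, and partner B has taken up 0.09 e of charge at the transition state. The frontier orbitals stand beside that: the gap from the HOMO of partner B to the LUMO of partner A at B3LYP-D3(BJ)/def2-SVP, 6.1 eV, is larger than the gap from the HOMO of partner A to the LUMO of partner B at B3LYP-D3(BJ)/def2-SVP, 5.8 eV.

Now the height of the climb. Energies are given in free energy (low modes after Grimme, 1 atm) at ωB97M-V/def2-TZVP//B3LYP-D3(BJ)/def2-SVP in the gas phase and a barrier is counted from the separated molecules, unless something else is named. The calculation gives a 33.9 kcal/mol barrier at ωB97M-V/def2-TZVP//B3LYP-D3(BJ)/def2-SVP in the gas phase, in free energy (low modes after Grimme, 1 atm), above the separated molecules. The step closes with an 11.2 kcal/mol reaction energy at ωB97M-V/def2-TZVP//B3LYP-D3(BJ)/def2-SVP in the gas phase, in free energy (low modes after Grimme, 1 atm), between the separate, relaxed molecules of the two sides.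

One more question is open: what does it cost, in electronic energy, to bend each partner into shape? The electronic distortion energy of partner A at B3LYP-D3(BJ)/def2-SVP in the gas phase, 18.0 kcal/mol, is larger than that of partner B, 11.9 kcal/mol. We finish with the balance of these terms: the 18.0 kcal/mol of electronic energy to distort partner A, the 11.9 kcal/mol of electronic energy to distort partner B and the electronic interaction energy of -18.0 kcal/mol between them add up to the barrier of 11.9 kcal/mol in electronic energy above the separated molecules at B3LYP-D3(BJ)/def2-SVP in the gas phase.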